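What, then, is "the barrier" of this step, when one saddle point can carry several numbers?

Let us begin with the drawing: `[CH:8]#[N+:4][CH2-:1].C[C:3](C1CCC1)=[CH2:6]>>C[C@@:3]1(C2CCC2)[CH:8]=[N:4][CH2:1][CH2:6]1`. In the dipole, N4 stands between C8, which bears one hydrogen, and the methylene end C1. In the alkene, C3 carries a methyl group and a cyclobutyl ring, while C6 is an unsubstituted methylene end. C8-C3 and C1-C6 are the two bonds that form, C3-C6 drops to a single bond, and C8-N4 drops from a triple to a double bond. The product is a five-membered ring that holds a carbon-nitrogen double bond. The step drawn here, read from left to right, is a 1,3-dipolar cycloaddition of a nitrile ylide to an alkene.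

What might the structures alone suggest? Consider a blind forecast. The forecaster reasoned that the two alkyl groups on C3 would make the alkene a poorer partner for a nucleophilic dipole. It expected them also to hinder the forming C8-C3 bond and to push the barrier up. It expected the great reactivity of the dipole to hold that rise in check. For the energy of the whole step, the forecaster reasoned that exchanging two pi bonds for two sigma bonds would release much energy. It expected the quenching of the ylide's formal charges to add to that.

Now to the calculation. A barrier is a difference between two energies, so the answer depends on what you subtract and how you compute it. The setting, unless another is named: electronic energy, ωB97M-V/def2-TZVP//B3LYP-D3(BJ)/def2-SVP, the gas phase, with a barrier measured from the separated molecules. The calculation finds a barrier that comes to 9.7 kcal/mol in electronic energy above the separated molecules at ωB97M-V/def2-TZVP//B3LYP-D3(BJ)/def2-SVP in the gas phase. On this first number, the blind forecast of 9.0 kcal/mol for the barrier in electronic energy above the separated molecules at ωB97M-V/def2-TZVP//B3LYP-D3(BJ)/def2-SVP in the gas phase was 0.7 kcal/mol too low, which counts as a hit.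

The separated molecules are one starting point. The complex that the two partners form is another. The same saddle point also has a barrier that comes to 13.9 kcal/mol in electronic energy above the complex of the two partners at ωB97M-V/def2-TZVP//B3LYP-D3(BJ)/def2-SVP in the gas phase. Now set the two zeros side by side. Counted from the complex of the two partners the barrier in electronic energy at B3LYP-D3(BJ)/def2-SVP in the gas phase is 5.1 kcal/mol higher than counted from the separated molecules. One caution: in a basis of this size each partner borrows the other's basis functions once the two are close, which lowers the complex and the transition state by a few kcal/mol against the separated molecules (basis-set superposition).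

Next, keep the saddle point where it stands and change the method. On the geometries optimised at B3LYP-D3(BJ)/def2-SVP, the saddle point's and those of the minima on both sides, the barrier in electronic energy above the separated molecules in the gas phase comes to 6.9 kcal/mol at B3LYP-D3(BJ)/def2-SVP, 8.7 kcal/mol at B3LYP-D3(BJ)/def2-TZVP, 8.7 kcal/mol at M06-2X/6-311+G(d,p), 7.4 kcal/mol at PBE0-D3(BJ)/def2-TZVP and 9.7 kcal/mol at ωB97M-V/def2-TZVP. To begin with, going from B3LYP-D3(BJ)/def2-SVP to B3LYP-D3(BJ)/def2-TZVP//B3LYP-D3(BJ)/def2-SVP, in electronic energy in the gas phase, raises the barrier, counted from the separated molecules, by 1.8 kcal/mol. Next, going from B3LYP-D3(BJ)/def2-SVP to M06-2X/6-311+G(d,p)//B3LYP-D3(BJ)/def2-SVP, in electronic energy in the gas phase, raises the barrier, counted from the separated molecules, by 1.8 kcal/mol. And going from B3LYP-D3(BJ)/def2-SVP to PBE0-D3(BJ)/def2-TZVP//B3LYP-D3(BJ)/def2-SVP, in electronic energy in the gas phase, moves the barrier, counted from the separated molecules, by 0.5 kcal/mol: the two values count as about the same.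

Last comes the place where the step leads. The path closes with a -70.5 kcal/mol reaction energy in electronic energy between the minima at the two ends of the path at ωB97M-V/def2-TZVP//B3LYP-D3(BJ)/def2-SVP in the gas phase. It also shows a -63.1 kcal/mol reaction energy in electronic energy between the minima at the two ends of the path at B3LYP-D3(BJ)/def2-SVP in the gas phase. The two sides have a -74.7 kcal/mol reaction energy in electronic energy between the separate, relaxed molecules of the two sides at ωB97M-V/def2-TZVP//B3LYP-D3(BJ)/def2-SVP in the gas phase. The blind forecast of -55.0 kcal/mol for the reaction energy in electronic energy between the separate, relaxed molecules of the two sides at ωB97M-V/def2-TZVP//B3LYP-D3(BJ)/def2-SVP in the gas phase was 19.7 kcal/mol too high.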